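Before any number is quoted, what do the drawn structures say? In `C/[N+:7]([CH2-:8])=[CH:9]\C#N` the nitrogen N7 carries a formal positive charge and a methyl group; on one side of it stands the methylene carbon C8 with a formal negative charge, on the other the carbon C9, which bears a cyano group. In `NC(=O)[CH:1]=[CH2:3]` the carbon C1 bears the primary amide group, while C3 is an unsubstituted methylene end. The product `C[N:7]1[CH2:8][C@H:1](C(N)=O)[CH2:3][C@@H:9]1C#N` is a five-membered ring holding one nitrogen. To reach it, C9-C3 forms and C8-C1 forms, and the double bonds C3-C1 and N7-C9 drop to single bonds. The cyano group and the amide group end on ring carbons that are separated by C3. The saddle point located for this step has the endo shape, with the amide carbonyl group s-cis to the reacting double bond C3-C1.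

How high does that saddle point lie? The question has no meaning until a convention is fixed. What kind of energy is counted, from which zero, with which method, in which medium? Here energies are given in electronic energy at ωB97M-V/def2-TZVP//B3LYP-D3(BJ)/def2-SVP in the gas phase, unless something else is named, and a barrier is counted from the separated molecules. With that settled, the saddle point has a barrier in electronic energy above the separated molecules at ωB97M-V/def2-TZVP//B3LYP-D3(BJ)/def2-SVP in the gas phase that comes to -5.2 kcal/mol.

Is this one value the only correct one for the same geometry? What do other methods give on the very same structures? Set side by side, the barrier in electronic energy above the separated molecules in the gas phase, always with the saddle point and the minima on both sides as optimised at B3LYP-D3(BJ)/def2-SVP, comes to -8.5 kcal/mol at B3LYP-D3(BJ)/def2-SVP, -8.9 kcal/mol at B3LYP-D3(BJ)/6-31G(d), -4.9 kcal/mol at B3LYP-D3(BJ)/def2-TZVP, -9.6 kcal/mol at PBE0-D3(BJ)/def2-SVP and -5.2 kcal/mol at ωB97M-V/def2-TZVP.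

How does each of these stand against the method that produced the geometry itself? Start with the other small basis: in electronic energy in the gas phase, the change from B3LYP-D3(BJ)/def2-SVP to B3LYP-D3(BJ)/6-31G(d)//B3LYP-D3(BJ)/def2-SVP moves the barrier, counted from the separated molecules, by 0.5 kcal/mol, which counts as about the same. Next comes the triple-zeta basis with the same functional: in electronic energy in the gas phase, the change from B3LYP-D3(BJ)/def2-SVP to B3LYP-D3(BJ)/def2-TZVP//B3LYP-D3(BJ)/def2-SVP raises the barrier, counted from the separated molecules, by 3.5 kcal/mol. What remains to ask is what another functional does with the basis kept: in electronic energy in the gas phase, the change from B3LYP-D3(BJ)/def2-SVP to PBE0-D3(BJ)/def2-SVP//B3LYP-D3(BJ)/def2-SVP lowers the barrier, counted from the separated molecules, by 1.2 kcal/mol.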